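Student: How high is the barrier of this step, and which of its numbers should I quote?

Tutor: Start with the drawing: `[CH3:7][OH:4].N#CC[N:6]=[CH2:1]>>[CH2:7]=[O:4].N#CC[NH:6][CH3:1]`. In the first molecule, C7 carries H7 and the oxygen O4, and O4 carries H4. In the second, `[CH2:1]=[N:6]CC#N`, C1 is a methylene end double-bonded to N6, and N6 carries a cyanomethyl group. H7-C1 and H4-N6 form, while H7-C7 and O4-H4 break. C7-O4 rises to a double bond and C1-N6 drops to a single bond.

As drawn, from left to right, this step is an uncatalysed transfer of two hydrogens from an alcohol to an imine.

The forecaster judged that a double transfer between two neutral molecules would be demanding with no metal or acid to organize it. It reasoned that the two transfers would have to be synchronized. It also reasoned that the cyanomethyl group would make C1 a slightly better hydride acceptor and N6 a slightly poorer proton acceptor, and that these effects would roughly cancel. For the energy of the whole step, it expected the oxidation of the alcohol to cost energy. It expected the saturation of the imine to pay back a somewhat larger amount, so the balance should lean downhill.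

Now to the calculation. Barriers are counted from the separated molecules; unless something else is named they are given in electronic energy, in the gas phase, at ωB97M-V/def2-TZVP//B3LYP-D3(BJ)/def2-SVP. The calculation gives the step a barrier of 30.2 kcal/mol in electronic energy above the separated molecules at ωB97M-V/def2-TZVP//B3LYP-D3(BJ)/def2-SVP in the gas phase. The blind forecast of 36.0 kcal/mol for the barrier in electronic energy above the separated molecules at ωB97M-V/def2-TZVP//B3LYP-D3(BJ)/def2-SVP in the gas phase lies 5.8 kcal/mol over the calculated value.

That is only the first kind of energy. Next comes a barrier of 28.5 kcal/mol in electronic energy with zero-point energy above the separated molecules at ωB97M-V/def2-TZVP//B3LYP-D3(BJ)/def2-SVP in the gas phase. Then comes a barrier of 27.3 kcal/mol in enthalpy above the separated molecules at ωB97M-V/def2-TZVP//B3LYP-D3(BJ)/def2-SVP in the gas phase. The free-energy count brings a barrier of 40.2 kcal/mol in free energy (harmonic, 1 atm) above the separated molecules at ωB97M-V/def2-TZVP//B3LYP-D3(BJ)/def2-SVP in the gas phase. A change of standard state brings a barrier of 38.3 kcal/mol in free energy (harmonic, 1 M) above the separated molecules at ωB97M-V/def2-TZVP//B3LYP-D3(BJ)/def2-SVP in the gas phase.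

The treatment of low modes after Grimme gives each vibration an entropy between that of a harmonic oscillator and that of a free rotor, the softer the vibration the closer to the rotor, while zero-point energy and enthalpy stay harmonic. That treatment brings a barrier of 40.6 kcal/mol in free energy (low modes after Grimme, 1 atm) above the separated molecules at ωB97M-V/def2-TZVP//B3LYP-D3(BJ)/def2-SVP in the gas phase. In the other standard state the step has a barrier of 38.7 kcal/mol in free energy (low modes after Grimme, 1 M) above the separated molecules at ωB97M-V/def2-TZVP//B3LYP-D3(BJ)/def2-SVP in the gas phase.

All of these start from the separated molecules. The count can start at a second point too. From there the step has a barrier of 36.5 kcal/mol in electronic energy above the complex of the two partners at ωB97M-V/def2-TZVP//B3LYP-D3(BJ)/def2-SVP in the gas phase. The free-energy count from there brings a barrier of 36.2 kcal/mol in free energy (harmonic, 1 atm) above the complex of the two partners at ωB97M-V/def2-TZVP//B3LYP-D3(BJ)/def2-SVP in the gas phase.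

The gap between the two zeros can also be read at the level of the geometry. Counted from the complex of the two partners the barrier in electronic energy at B3LYP-D3(BJ)/def2-SVP in the gas phase is 10.4 kcal/mol higher than counted from the separated molecules. One caution: in a basis of this size each partner borrows the other's basis functions once the two are close, which lowers the complex and the transition state by a few kcal/mol against the separated molecules (basis-set superposition).

Now, where does the step lead? The step has a reaction energy of -4.3 kcal/mol in electronic energy between the separate, relaxed molecules of the two sides at ωB97M-V/def2-TZVP//B3LYP-D3(BJ)/def2-SVP in the gas phase. The blind forecast of -5.0 kcal/mol for the reaction energy in electronic energy between the separate, relaxed molecules of the two sides at ωB97M-V/def2-TZVP//B3LYP-D3(BJ)/def2-SVP in the gas phase lies 0.7 kcal/mol under the calculated value and counts as a hit. The path has a reaction energy of -4.6 kcal/mol in electronic energy between the minima at the two ends of the path at ωB97M-V/def2-TZVP//B3LYP-D3(BJ)/def2-SVP in the gas phase. It also has a reaction energy of -5.5 kcal/mol in electronic energy between the minima at the two ends of the path at B3LYP-D3(BJ)/def2-SVP in the gas phase.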